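Take a look at this reaction with me, and start with what the drawing gives you: `CC1CC1(C)C[CH2:7][OH:9]>>[H]/[O+:9]=[C-:7]\CC1(C)CC1C.[H][H]`. On the left, C7 carries two hydrogens, H7a and H7b, and a hydroxyl group whose oxygen is O9. Its remaining neighbour is a methylene group. That methylene leads to a cyclopropane ring, and two of the ring carbons carry a methyl group each. What do you find on the right? You see two species. One is dihydrogen, made up of H7a and H7b. The other keeps the whole carbon skeleton, ring included, but C7 has lost both of its hydrogens. It is drawn with a negative formal charge, and O9 is drawn with a positive formal charge and keeps its own hydrogen.

Which bonds must change? H7a-H7b forms. C7-H7a breaks, and C7-H7b breaks. C7-O9 rises to a double bond. So both hydrogens leave from one and the same carbon.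

What would you expect from the structures alone? The forecaster reasoned that C7 would end up as a carbene centre of high energy, even with the lone pair of O9 feeding into its empty orbital. The forecaster thought that the reaction would be strongly uphill and that the barrier would be high. The methylene and the ring behind it should act as a plain alkyl substituent, and the ring should be too remote from C7 to take part. The forecaster concluded that the barrier should lie close to that of the same loss from a simple primary alcohol.

And the order of events? The two carbon-hydrogen bonds should stretch first, with C7-H7a leading. The forecaster expected H7a-H7b to form only once both hydrogens had moved away from C7. Such an unfavourable step should have a late transition state, with the two hydrogens already close to each other. It expected one concerted stage through a single saddle, with no intermediate on the way.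

Now walk the path with me. For all that comes next, the level is B3LYP-D3(BJ)/def2-SVP in the gas phase and the energies are given in electronic energy, unless something else is named; a barrier is counted from the minimum at the reactant end of the path. Bond orders are Wiberg bond orders in the IAO basis.

Where does the saddle point sit, and what do the two hydrogens look like there? The transition state lies at 44% of the stretch of the path in which the bonds change. At 44% of the stretch of the path in which the bonds change the electronic energy at B3LYP-D3(BJ)/def2-SVP in the gas phase is 85.9 kcal/mol above the minimum at the reactant end of the path, with H7a-H7b at 0.95 Å (bond order 0.43), C7-H7a at 1.29 Å (0.53), C7-H7b at 1.92 Å (0.43). The blind forecast that the transition state would be late does not hold: judged by how far the bond changes have come, the transition state is central.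

How high is that saddle point? The climb comes out as a barrier in electronic energy above the minimum at the reactant end of the path at B3LYP-D3(BJ)/def2-SVP in the gas phase that comes to 85.9 kcal/mol. Beside it stands a barrier in electronic energy above the minimum at the reactant end of the path at ωB97M-V/def2-TZVP//B3LYP-D3(BJ)/def2-SVP in the gas phase that comes to 90.1 kcal/mol. On the height, the blind forecast of 86.0 kcal/mol for the barrier in electronic energy above the minimum at the reactant end of the path at B3LYP-D3(BJ)/def2-SVP in the gas phase came out 0.1 kcal/mol too high, which counts as a hit.

Do the bonds change together or one after the other? Compare the two that share H7a at the saddle point. C7-H7a and H7a-H7b are about equally far along at the transition state. Now take each bond on its own: C7-H7a is half changed at 47% of the stretch of the path in which the bonds change, and H7a-H7b is half changed at 48% of that stretch. The other carbon-hydrogen bond completes the set: C7-H7b is half changed at 41% of that stretch. The forecast that C7-H7a would be the leading carbon-hydrogen bond does not hold: C7-H7b leads. The blind forecast that C7-H7a would change before H7a-H7b along the path stays open: the calculation does not settle it.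

And the profile as a whole? The forecast that the path would run in one stage holds: the path has a single stage.

Next, look at the same three bonds on the other side of the saddle point, at the close of the stretch. At 99% of the stretch of the path in which the bonds change the electronic energy at B3LYP-D3(BJ)/def2-SVP in the gas phase is 78.1 kcal/mol above the minimum at the reactant end of the path, with H7a-H7b at 0.78 Å (bond order 0.92), C7-H7a at 2.03 Å (0.07), C7-H7b at 2.67 Å (0.06). The step as a whole shows a reaction energy in electronic energy between the minima at the two ends of the path at B3LYP-D3(BJ)/def2-SVP in the gas phase that comes to 76.8 kcal/mol.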